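What changes between the two sides of this step, atom by atom, and what can I carry over to a further step of the same kind?

Start with the groups on the reacting atoms, as the drawing has them: `C[N:2]=[C:1]=[N:9]C.COc1cccc([C:5](=[O:8])[OH:10])c1>>COc1cccc([C:5]([O:8]/[C:1]([NH:2]C)=[N:9]\C)=[O:10])c1`. The step drawn here, read from left to right, is an addition of a carboxylic acid to a carbodiimide over a ring of six, giving the O-acylisourea.

Two molecules stand on the left. The carbodiimide `C[N:2]=[C:1]=[N:9]C` has C1 between two nitrogens, N2 and N9, with a double bond to each. Each of these nitrogens carries one methyl group, and C1 carries no further group. The acid `COc1cccc([C:5](=[O:8])[OH:10])c1` is a benzoic acid with a methoxy group on the benzene ring. Its carboxyl carbon C5 sits directly on that ring, with a double bond to O8 and a single bond to O10, and O10 carries H10. The methoxy group stands meta to C5.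

One molecule stands on the right, the product `C/[N:9]=[C:1](/[NH:2]C)[O:8][C:5](=[O:10])c1cccc(OC)c1`, and it holds every atom of both reactants. C1-O8 is a new bond, joining the carbodiimide carbon to the carbonyl oxygen of the acid. H10 passes from O10 to N2: O10-H10 breaks and N2-H10 forms. N2-C1 drops to a single bond, and N2 now carries its methyl group, the former H10 and C1. Within the acid group, C5-O10 rises to a double bond and O8-C5 drops to a single bond. O8 now links C1 to C5, and O10 is the carbonyl oxygen on C5.

A reaction energy is the difference between the separate, relaxed molecules of the two sides; the geometries come from B3LYP-D3(BJ)/def2-SVP and stay the same at both levels; the energies are electronic, in the gas phase. From B3LYP-D3(BJ)/def2-SVP to ωB97M-V/def2-TZVP this step's reaction energy goes from -21.1 kcal/mol to -19.0 kcal/mol: the reaction energy shifts by +2.1 kcal/mol. Among the 49 steps counted for this class, the median shift is +2.3 kcal/mol, with eight of ten between +2.0 kcal/mol and +3.1 kcal/mol; among those counted, this step lies inside that span. For a further step of this class, add 2.3 kcal/mol to the value at B3LYP-D3(BJ)/def2-SVP, and the result estimates its reaction energy at ωB97M-V/def2-TZVP, give or take 0.8 kcal/mol (how far the span above reaches from its median); the margin tells how well the one level can stand in for the other in this class, not how accurate either is. On this step: -21.1 kcal/mol plus 2.3 kcal/mol gives -18.8 kcal/mol, against -19.0 kcal/mol at ωB97M-V/def2-TZVP; the difference, 0.2 kcal/mol, is inside the margin.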